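As drawn: `COC(=O)[N-:7]/[N+:3](C)=[N:9]/C.C[C:2]#[C:4]C(F)(F)F>>COC(=O)[N:7]1[N:3](C)[N:9](C)[C:2](C)=[C:4]1C(F)(F)F`. On the left, N7 carries the formal negative charge and the methoxycarbonyl group, N3 carries the formal positive charge and a methyl group, and N9 carries a methyl group. On the alkyne, C2 bears a methyl group and C4 bears the trifluoromethyl group. The step drawn here, read from left to right, is a 1,3-dipolar cycloaddition of an azimine to an alkyne.

Two bonds form, N9-C2 and N7-C4, and the product has a five-membered ring made of N7, N3, N9, C2 and C4. N9-N3 drops to a single bond. C2-C4, a triple bond in the alkyne, is a double bond in the product. At the saddle point, the reacting atoms form a ring of five atoms.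

The saddle point and the minima on both sides were optimised at B3LYP-D3(BJ)/def2-SVP. Every other level in these notes is a single point on those geometries. How high is the barrier at the geometry's own level? What does each of the other levels make of this one saddle point? And what happens to the reaction energy?

What follows is electronic energy at B3LYP-D3(BJ)/def2-SVP in the gas phase wherever nothing else is named, with each barrier counted from the separated molecules. Shifts come first. For the first level, on the same basis set, in electronic energy in the gas phase, the change from B3LYP-D3(BJ)/def2-SVP to B3LYP/def2-SVP//B3LYP-D3(BJ)/def2-SVP raises the barrier, counted from the separated molecules, by 9.5 kcal/mol. For a change of basis set alone, in electronic energy in the gas phase, the change from B3LYP-D3(BJ)/def2-SVP to B3LYP-D3(BJ)/6-31G(d)//B3LYP-D3(BJ)/def2-SVP moves the barrier, counted from the separated molecules, by 0.2 kcal/mol, which counts as about the same. For another functional on the same basis set, in electronic energy in the gas phase, the change from B3LYP-D3(BJ)/def2-SVP to PBE0-D3(BJ)/def2-SVP//B3LYP-D3(BJ)/def2-SVP moves the barrier, counted from the separated molecules, by 0.5 kcal/mol, which counts as about the same. For the last level, which differs in functional and basis set, in electronic energy in the gas phase, the change from B3LYP-D3(BJ)/def2-SVP to ωB97X-D/def2-TZVP//B3LYP-D3(BJ)/def2-SVP raises the barrier, counted from the separated molecules, by 9.6 kcal/mol.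

Now the barriers themselves, in that order: the barrier in electronic energy above the separated molecules in the gas phase, always with the saddle point and the minima on both sides as optimised at B3LYP-D3(BJ)/def2-SVP, comes to 6.5 kcal/mol at B3LYP-D3(BJ)/def2-SVP, 16.0 kcal/mol at B3LYP/def2-SVP, 6.7 kcal/mol at B3LYP-D3(BJ)/6-31G(d), 6.0 kcal/mol at PBE0-D3(BJ)/def2-SVP and 16.1 kcal/mol at ωB97X-D/def2-TZVP.

Now the step as a whole, from the two molecules on the left to the ring on the right. The calculation has a -65.5 kcal/mol reaction energy in electronic energy between the separate, relaxed molecules of the two sides at B3LYP-D3(BJ)/def2-SVP in the gas phase. The first single point gives a -56.2 kcal/mol reaction energy in electronic energy between the separate, relaxed molecules of the two sides at B3LYP/def2-SVP//B3LYP-D3(BJ)/def2-SVP in the gas phase. The second one gives a -63.5 kcal/mol reaction energy in electronic energy between the separate, relaxed molecules of the two sides at B3LYP-D3(BJ)/6-31G(d)//B3LYP-D3(BJ)/def2-SVP in the gas phase. The third one gives a -73.7 kcal/mol reaction energy in electronic energy between the separate, relaxed molecules of the two sides at PBE0-D3(BJ)/def2-SVP//B3LYP-D3(BJ)/def2-SVP in the gas phase. The fourth one gives a -61.5 kcal/mol reaction energy in electronic energy between the separate, relaxed molecules of the two sides at ωB97X-D/def2-TZVP//B3LYP-D3(BJ)/def2-SVP in the gas phase.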